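A: Start from the drawing. The reactant is `C[CH:1]([NH:7][CH2:5]N)[CH2:4]O`. C1 carries a methyl group, the nitrogen N7 and the hydroxymethyl carbon C4. On the other side of N7 sits C5, which holds an amino group and the hydrogen H5.

B: And the products?

A: There are two, `C[CH-:1]/[NH+:7]=[CH:5]\N` and `O[CH3:4]`. The second one is methanol, built from C4 with its oxygen and the former H5. So C4-H5 forms, while C1-C4 breaks and C5-H5 breaks.

B: What remains is drawn with a negative formal charge on C1 and a positive one on N7. C5-N7 rises to a double bond in the drawing. Which atoms make up the ring through which H5 travels?

A: C1, N7, C5, H5 and C4: the reacting atoms form a ring of five atoms at the transition state.

B: Before a barrier is worked out for this molecule itself, is there a set of related reactions to lean on? What defines it?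

A: There is one, and its definition comes next.

The members of the class share this much: C4-H5 forms, C1-C4 and C5-H5 break, and C1-N7 and C5-N7 change their bond order, from one reactant molecule, in the RGD1 data set, computed anew at B3LYP-D3(BJ)/def2-SVP. Nothing else is shared by rule. The numbers of the class are counted over 43 of the reactions of this class from the RGD1 data set that we have computed anew, each with a path of our own that joins its two ends.

B: Then we need a convention for energies.

A: Here it is: barriers are counted from the minimum at the reactant end of the path; unless something else is named they are given in electronic energy, in the gas phase, at ωB97M-V/def2-TZVP//B3LYP-D3(BJ)/def2-SVP.

B: How close does such a card come over its own set?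

A: The test on the card itself yields a mean absolute error of 5.2 kcal/mol for the card's own estimate of the barrier in electronic energy (the median of the other members), each member left out in turn.

B: And the anchor?

A: The card has a median barrier of the class of 83.9 kcal/mol in electronic energy above the minimum at the reactant end of the path. Toward the upper end of the spread stands a 90th-percentile barrier of the class of 90.5 kcal/mol.

B: What does that make for our molecule, with our molecule kept out of the count?

A: For this reaction, the class card's estimate of 83.9 kcal/mol for the barrier in electronic energy above the minimum at the reactant end of the path at ωB97M-V/def2-TZVP//B3LYP-D3(BJ)/def2-SVP in the gas phase, made without this reaction, came out 5.6 kcal/mol too low.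

B: So its own saddle point has been located. How high is it?

A: The calculation finds a barrier of 89.5 kcal/mol in electronic energy above the minimum at the reactant end of the path at ωB97M-V/def2-TZVP//B3LYP-D3(BJ)/def2-SVP in the gas phase. Between the two ends of the path it has a reaction energy of 51.5 kcal/mol in electronic energy between the minima at the two ends of the path at ωB97M-V/def2-TZVP//B3LYP-D3(BJ)/def2-SVP in the gas phase.

B: Where along the path does the saddle point lie?

A: One definition beforehand: by bond order is meant the Wiberg bond order in the IAO basis, at B3LYP-D3(BJ)/def2-SVP. By that measure, this is a central transition state, and at the transition state, C5-H5 is less advanced than C1-C4.

B: Now the lengths. What does the card hold for the three bonds?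

A: For the spread, it has a 90th-percentile C4-H5 length of 1.53 Å at the transition states of the class, a 10th-percentile C1-C4 length of 2.18 Å and a median C5-H5 length of 1.36 Å.

B: And the length estimates for this reaction, bond by bond?

A: For the new bond to hydrogen, the class card's estimate of 1.47 Å for C4-H5 at the transition state, made without this reaction, came out 0.01 Å too short. For the carbon-carbon bond, the class card's estimate of 2.61 Å for C1-C4 at the transition state, made without this reaction, came out 0.01 Å too long. For the bond that gives up H5, the class card's estimate of 1.36 Å for C5-H5 at the transition state, made without this reaction, came out 0.02 Å too long.

B: What are the distances at the saddle point itself?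

A: The optimised structure has C4-H5 at 1.48 Å and C1-C4 at 2.60 Å and C5-H5 at 1.34 Å at the transition state.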